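Student: If I quote a barrier for this allyl vinyl ether rearrangement, how far does the number depend on the level I name?

Tutor: Let us begin with the molecule as drawn, `C1CC1/[CH:5]=[CH:7]/[O:4][CH2:6][CH:8]=[CH2:3]`. The oxygen O4 sits between two carbon fragments. On one side it is bonded to C7, which is doubly bonded to C5, and C5 carries a cyclopropyl ring of three carbons. On the other side O4 is bonded to the methylene C6, then comes C8, which is doubly bonded to the terminal methylene C3. Apart from the cyclopropyl group on C5, the reacting atoms carry only hydrogens.

Now look at the product, `C1CC1[C@H:5]([CH2:3][CH:8]=[CH2:6])[CH:7]=[O:4]`. C5-C3 forms, and O4-C6 breaks. C7-O4 rises to a double bond, which gives the aldehyde group, and C6-C8 rises to a double bond, which gives the new terminal alkene. C5-C7 drops to a single bond, and C8-C3 drops to a single bond. C5 keeps its cyclopropyl group and becomes a stereocentre. At the saddle point the reacting atoms form a ring of six atoms, and the calculation finds it as a chair.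

The saddle point and the minima on both sides were optimised at B3LYP-D3(BJ)/def2-SVP in the gas phase; every other level is a single point on those geometries. What is open, then? How high is the barrier at the geometry's own level, what do the other levels give, and what is the energy of the reaction? A convention is needed here: energies are given in electronic energy at B3LYP-D3(BJ)/def2-SVP in the gas phase, unless something else is named, and a barrier is counted from the reactant at its lowest located minimum.

For the geometry's own level the calculation gives a 25.7 kcal/mol barrier in electronic energy above the reactant at its lowest located minimum at B3LYP-D3(BJ)/def2-SVP in the gas phase. The step comes with a reaction energy of -15.7 kcal/mol in electronic energy between the separate, relaxed molecules of the two sides at B3LYP-D3(BJ)/def2-SVP in the gas phase.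

What does the dispersion term contribute? With that term left out, the computed value is a 29.5 kcal/mol barrier in electronic energy above the reactant at its lowest located minimum at B3LYP/def2-SVP//B3LYP-D3(BJ)/def2-SVP in the gas phase. Put as a shift, at B3LYP-D3(BJ)/def2-SVP, in electronic energy, the D3(BJ) dispersion term lowers the barrier, counted from the reactant at its lowest located minimum, by 3.8 kcal/mol.

Next we keep the basis set and turn to another level. Here we meet a 28.4 kcal/mol barrier in electronic energy above the reactant at its lowest located minimum at PBE0-D3(BJ)/def2-SVP//B3LYP-D3(BJ)/def2-SVP in the gas phase. As for the shift, going from B3LYP-D3(BJ)/def2-SVP to PBE0-D3(BJ)/def2-SVP//B3LYP-D3(BJ)/def2-SVP, in electronic energy in the gas phase, raises the barrier, counted from the reactant at its lowest located minimum, by 2.7 kcal/mol. The reaction energy belonging to it is a reaction energy of -16.8 kcal/mol in electronic energy between the separate, relaxed molecules of the two sides at PBE0-D3(BJ)/def2-SVP//B3LYP-D3(BJ)/def2-SVP in the gas phase.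

Then the basis set is exchanged. The result is a 27.3 kcal/mol barrier in electronic energy above the reactant at its lowest located minimum at PBE0-D3(BJ)/def2-TZVP//B3LYP-D3(BJ)/def2-SVP in the gas phase. Against the geometry's own level, going from B3LYP-D3(BJ)/def2-SVP to PBE0-D3(BJ)/def2-TZVP//B3LYP-D3(BJ)/def2-SVP, in electronic energy in the gas phase, raises the barrier, counted from the reactant at its lowest located minimum, by 1.6 kcal/mol.

One level is left. It yields a 32.0 kcal/mol barrier in electronic energy above the reactant at its lowest located minimum at M06-2X/def2-TZVP//B3LYP-D3(BJ)/def2-SVP in the gas phase, with a reaction energy of -14.4 kcal/mol in electronic energy between the separate, relaxed molecules of the two sides at M06-2X/def2-TZVP//B3LYP-D3(BJ)/def2-SVP in the gas phase. For this last level, going from B3LYP-D3(BJ)/def2-SVP to M06-2X/def2-TZVP//B3LYP-D3(BJ)/def2-SVP, in electronic energy in the gas phase, raises the barrier, counted from the reactant at its lowest located minimum, by 6.4 kcal/mol.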